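`CC(=O)/[CH:3]=[N+:5](\C)[CH2-:6].COC[CH:9]=[CH2:8]`

Read as drawn, the dipole carries an acetyl group on C3, and C3 is double-bonded to N5. N5 bears a formal positive charge and a methyl group, and it is also joined to C6, a methylene end with a formal negative charge. In the other partner, C9 carries a methoxymethyl group and is double-bonded to C8, a terminal methylene carbon. The reaction as drawn is `CC(=O)/[CH:3]=[N+:5](\C)[CH2-:6].COC[CH:9]=[CH2:8]>>COC[C@H:9]1[C@H:3](C(C)=O)[N:5](C)[CH2:6][CH2:8]1`. Two bonds form, C3-C9 and C6-C8, and C9-C8 and C3-N5 each drop to a single bond. The drawn product holds a five-membered ring with one nitrogen in it.

As drawn, from left to right, this step is a 1,3-dipolar cycloaddition of an azomethine ylide to an alkene.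

From these structures, the forecaster reasoned that the acetyl group would stabilise the ylide and that the methoxymethyl group would leave the alkene unactivated. The forecaster expected a barrier somewhat above that of an activated pair, since the alkene would not be electron-poor. The step should run downhill, since two new carbon-carbon bonds would be gained at the cost of one pi bond and the charge-separated ylide. The forecaster judged that the loss of the ylide's delocalisation would temper that gain only slightly.

Turning to the calculation, unless something else is named, an energy here is an electronic energy at ωB97M-V/def2-TZVP on geometries from B3LYP-D3(BJ)/def2-SVP in the gas phase and a barrier is counted from the separated molecules. The exo saddle point, with the acetyl carbonyl group s-cis to the C3-N5 double bond, has a 1.6 kcal/mol barrier above the separated molecules, in electronic energy at ωB97M-V/def2-TZVP//B3LYP-D3(BJ)/def2-SVP in the gas phase. The blind forecast of 14.0 kcal/mol for the barrier in electronic energy above the separated molecules at ωB97M-V/def2-TZVP//B3LYP-D3(BJ)/def2-SVP in the gas phase lies 12.4 kcal/mol over the calculated value. A second starting point exists for the same saddle point, and from it comes a 7.6 kcal/mol barrier above the complex of the two partners, in electronic energy at ωB97M-V/def2-TZVP//B3LYP-D3(BJ)/def2-SVP in the gas phase.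

The remaining question is what the barrier becomes as the kind of energy changes. Zero-point motion enters first and leads to a 3.3 kcal/mol barrier above the separated molecules, in electronic energy with zero-point energy at ωB97M-V/def2-TZVP//B3LYP-D3(BJ)/def2-SVP in the gas phase. Enthalpy comes next, with a 2.8 kcal/mol barrier above the separated molecules, in enthalpy at ωB97M-V/def2-TZVP//B3LYP-D3(BJ)/def2-SVP in the gas phase. The free energy of activation is the difference in free energy between the saddle point and the starting molecules, the quantity that enters the rate of a step. Its harmonic form yields a 16.2 kcal/mol barrier above the separated molecules, in free energy (harmonic, 1 atm) at ωB97M-V/def2-TZVP//B3LYP-D3(BJ)/def2-SVP in the gas phase. The barrier, counted from the separated molecules, rises by 14.6 kcal/mol when free energy (harmonic, 1 atm) takes the place of electronic energy at B3LYP-D3(BJ)/def2-SVP in the gas phase. Treating the low modes differently brings a 16.8 kcal/mol barrier above the separated molecules, in free energy (low modes after Grimme, 1 atm) at ωB97M-V/def2-TZVP//B3LYP-D3(BJ)/def2-SVP in the gas phase. A change of standard state gives a 14.3 kcal/mol barrier above the separated molecules, in free energy (harmonic, 1 M) at ωB97M-V/def2-TZVP//B3LYP-D3(BJ)/def2-SVP in the gas phase. Its low-mode counterpart is a 14.9 kcal/mol barrier above the separated molecules, in free energy (low modes after Grimme, 1 M) at ωB97M-V/def2-TZVP//B3LYP-D3(BJ)/def2-SVP in the gas phase.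

There remains the place where the step leads. The path ends with a reaction energy that comes to -49.1 kcal/mol between the minima at the two ends of the path, in electronic energy at ωB97M-V/def2-TZVP//B3LYP-D3(BJ)/def2-SVP in the gas phase. The optimisation method itself gives a reaction energy that comes to -40.6 kcal/mol between the minima at the two ends of the path, in electronic energy at B3LYP-D3(BJ)/def2-SVP in the gas phase. The step also has a reaction energy that comes to -63.3 kcal/mol between the separate, relaxed molecules of the two sides, in electronic energy at ωB97M-V/def2-TZVP//B3LYP-D3(BJ)/def2-SVP in the gas phase. The blind forecast of -42.0 kcal/mol for the reaction energy in electronic energy between the separate, relaxed molecules of the two sides at ωB97M-V/def2-TZVP//B3LYP-D3(BJ)/def2-SVP in the gas phase lies 21.3 kcal/mol over the calculated value.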